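In the reactant `CC[C:4](=O)[O:6]/[C:9](C)=[N:7]/c1ccco1`, the oxygen O6 links two carbons: C4, which also bears an ethyl group and a carbonyl oxygen, and C9, which also bears a methyl group and a double bond to N7. N7 carries a furan ring, attached through the ring carbon next to the ring oxygen. C4 and N7 are joined through the chain of O6 and C9. The product is `CC[C:4](=O)[N:7](c1ccco1)[C:9](C)=[O:6]`. The step drawn here, read from left to right, is a Mumm rearrangement. At C4, one neighbour is exchanged for another: the N7-C4 bond forms and the O6-C4 bond breaks. At C9, the C9-O6 bond rises to a double bond and the C9-N7 bond drops to a single bond. New in the product is a nitrogen with three carbon substituents: N7 now bears the furan ring, the propanoyl carbon C4 and the acetyl carbon C9, and O6 is now the carbonyl oxygen of C9. The two barriers are taken from the reactant at its lowest located minimum; one level serves throughout, B3LYP-D3(BJ)/def2-SVP in the gas phase, for geometries and harmonic frequencies too; in this class one molecule passes through the saddle point. The zero-point energy is the vibrational energy left at absolute zero; the saddle point's share less the starting point's is added to the electronic barrier. This step's barrier is 18.5 kcal/mol in electronic energy and 18.0 kcal/mol with zero-point energy: a correction of -0.5 kcal/mol. A median correction of -0.8 kcal/mol comes from 155 counted steps of the class; the range -1.1 kcal/mol to -0.6 kcal/mol covers four of five; the step told here lies over that range. The class's lesson for a further step: electronic barrier less 0.8 kcal/mol for the barrier with zero-point energy; a margin of 0.3 kcal/mol covered at least four in five counted steps. Tried on this step: 18.5 kcal/mol with 0.8 kcal/mol taken off comes to 17.7 kcal/mol; the calculation gives 18.0 kcal/mol: 0.3 kcal/mol off, inside the margin; the margin is the greater distance from the median to an end of the range, so a step past the end nearer the median may still fall inside it.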